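`Clc1ccccc1[C:3]#[N+:5][O-:4].C1[CH:2]=[CH:1]1`

I start with the bonds. Two bonds have to be made: C3-C2 forms and O4-C1 forms. None has to be broken outright. I write the whole change down as `Clc1ccccc1[C:3]#[N+:5][O-:4].C1[CH:2]=[CH:1]1>>Clc1ccccc1[C:3]1=[N:5][O:4][C@H:1]2C[C@@H:2]12`.

Now I read the two molecules. The one partner is `Clc1ccccc1[C:3]#[N+:5][O-:4]`. A ring carbon of the chlorophenyl group holds C3, with the chlorine on the neighbouring ring carbon. C3 is drawn with a triple bond to N5. N5 has a formal positive charge, and O4 on it has a formal negative charge. The chain of three atoms runs C3, N5, O4. The other partner is `C1[CH:2]=[CH:1]1`, a ring of three carbons with C1 and C2 joined by a double bond and a methylene group as the third corner.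

The product is `Clc1ccccc1[C:3]1=[N:5][O:4][C@H:1]2C[C@@H:2]12`. I check what is left of the multiple bonds. C3-N5 drops to a double bond. C2-C1 drops to a single bond. The small carbon ring is still there, and it shares the edge between C1 and C2 with a new ring of five atoms: C3, N5, O4, C1, C2. The same five reacting atoms make up the ring at the transition state.

What is open? Where on the path does the transition state lie? How long are the two new bonds there? How high is the climb? Do the bonds change in one go or in separate stages? And what is left to do near the product end?

I need conventions for what comes next. For the energies, barriers are counted from the complex of the two partners; unless something else is named they are given in electronic energy, in the gas phase, at B3LYP-D3(BJ)/def2-SVP. For the bonds, by bond order is meant the Wiberg bond order in the IAO basis, by charge the IAO charge.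

I walk the path from the reactant end, and I stop at the top. There I look at the two gaps, carbon to carbon and oxygen to carbon. The calculation finds that at 24% of the stretch of the path in which the bonds change the electronic energy at B3LYP-D3(BJ)/def2-SVP in the gas phase is 10.8 kcal/mol above the complex of the two partners, with C3-C2 at 2.26 Å (bond order 0.25), O4-C1 at 2.41 Å (0.18). That stop is the saddle point itself: the transition state comes at 24% of the stretch of the path in which the bonds change. As for its character, judged by how far the bond changes have come, the transition state is early.

That settles the height. The climb comes out as a 10.8 kcal/mol barrier in electronic energy above the complex of the two partners at B3LYP-D3(BJ)/def2-SVP in the gas phase. On the same geometries, a second level yields a 13.5 kcal/mol barrier in electronic energy above the complex of the two partners at ωB97M-V/def2-TZVP//B3LYP-D3(BJ)/def2-SVP in the gas phase.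

Next, the question of stages. Along the path the bonds change in one stage. I mark where each new bond passes its midpoint. In the computed path C3-C2 is half changed at 41% of the stretch of the path in which the bonds change, and O4-C1 is half changed at 52% of that stretch.

I go on to the product end. What to look at there is again the same two contacts, now as ring bonds, and the energy beside them. Close to the end of the stretch, at 97% of the stretch of the path in which the bonds change the electronic energy at B3LYP-D3(BJ)/def2-SVP in the gas phase is 50.3 kcal/mol below the complex of the two partners, with C3-C2 at 1.54 Å (bond order 0.99), O4-C1 at 1.60 Å (0.87).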